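`C[C@@:4]1(c2ccco2)[CH:5]=[CH:6][C:3]1=O`

The bonds that have to be made and broken lie among C3, C4, C5 and C6 in `C[C@@:4]1(c2ccco2)[CH:5]=[CH:6][C:3]1=O>>C/[C:4](c1ccco1)=[CH:5]/[CH:6]=[C:3]=O`. As drawn, from left to right, this step is an electrocyclic ring opening of a cyclobutenone to a vinylketene. The one bond drawn as breaking is C3-C4, and the drawing shows no bond forming between atoms that stood apart in the reactant. C5-C4 rises to a double bond. C6-C5 drops to a single bond. C3-C6 rises to a double bond. The reactant is a four-membered cyclic ketone with one carbon-carbon double bond inside the ring and one saturated ring carbon. That saturated carbon is C4, which carries a methyl group and a furyl group, the furan joined through the carbon next to its oxygen. C3 is the ketone carbon, and C5 and C6 are the two alkene carbons of the ring. C4 is drawn as a stereocentre on the left-hand side. The product is an open-chain ketene conjugated with a further carbon-carbon double bond, and the four-membered ring is gone from it. C3 is now the central carbon of the ketene. C4 has become an alkene carbon and is a stereocentre no longer; instead the new double bond has a drawn geometry, with the methyl group trans to C6 and the furyl group cis to it. In this class one molecule becomes another; a single level serves throughout, B3LYP-D3(BJ)/def2-SVP in the gas phase, for geometries and harmonic frequencies too; both reaction energies are taken between the minima at the two ends of the path, the reactant side's energy being taken off the product side's. This step's reaction energy is -12.0 kcal/mol in electronic energy and -12.5 kcal/mol with zero-point energy: a correction of -0.5 kcal/mol. Zero-point energy is what vibrations hold even at absolute zero; as many molecules leave as entered, and what changes is how stiff the vibrations are. For the 550 computed steps of whatever class in which one molecule becomes another, the largest with 23 non-hydrogen atoms, the corrections have their median at +0.3 kcal/mol; -1.0 kcal/mol to +2.1 kcal/mol holds four in five; where no class is known, nothing is added to the electronic reaction energy; keep a margin of 1.8 kcal/mol. In this class by itself 127 steps are counted: a median correction of -0.9 kcal/mol, with four in five from -1.3 kcal/mol to -0.5 kcal/mol; the step told here stands at the upper end of that range. Knowing the class sharpens the estimate: take 0.9 kcal/mol off the electronic reaction energy of a further step to reach the one with zero-point energy, margin 0.4 kcal/mol, that range's farthest reach from its median; the two margins come from how far the corrections scatter; the error of the level itself is in neither. This step by the coarser rule: -12.0 kcal/mol unchanged, against -12.5 kcal/mol from the calculation, a gap of 0.5 kcal/mol, inside that rule's margin of 1.8 kcal/mol. By the class's median, -12.0 kcal/mol less 0.9 kcal/mol, the estimate for this step is -12.9 kcal/mol: a gap of 0.4 kcal/mol to the computed -12.5 kcal/mol, inside the class's margin of 0.4 kcal/mol; here the class's rule comes nearer.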